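`C[C:3]1(C)[CH:6]=[CH:4][CH:7]=[C:8](c2ncco2)[S:2]1`

Both reactants are six-membered rings with one sulfur atom in the ring, two methyl groups on the ring carbon beside that sulfur, and two ring double bonds. Both react the same way, by opening the ring. The labels are shared too: S2 is the sulfur, C3 the carbon with the methyl groups, then C6, C4, C7 and C8 around the ring back to S2. Here is the oxazol-2-yl case, drawn with those labels: `C[C:3]1(C)[CH:6]=[CH:4][CH:7]=[C:8](c2ncco2)[S:2]1>>C[C:3](C)=[CH:6]/[CH:4]=[CH:7]\[C:8](c1ncco1)=[S:2]`.

Reading it across: S2-C3 breaks, and no bond forms between atoms that start apart. S2-C8 rises to a double bond, C3-C6 rises to a double bond, and C4-C7 rises to a double bond. C6-C4 drops to a single bond and C7-C8 drops to a single bond. The ring becomes an open chain with a carbon-sulfur double bond at one end and a carbon-carbon double bond carrying the two methyl groups at the other.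

The one thing changed is the group on C8. The ethoxy member starts from `CCO[C:8]1=[CH:7][CH:4]=[CH:6][C:3](C)(C)[S:2]1`, with the ethoxy group bound through oxygen; the oxazol-2-yl member starts from `C[C:3]1(C)[CH:6]=[CH:4][CH:7]=[C:8](c2ncco2)[S:2]1`, with the five-membered ring attached through its carbon between nitrogen and oxygen. C8 is bonded to S2, one end of the breaking bond, and it carries the group on the far side from C3.

How high is the barrier in each member? What sits on S2 at the transition state, right beside the changed group, and what sits on C3, one atom further off? Where does each step end?

What follows is electronic energy at ωB97M-V/def2-TZVP on geometries from B3LYP-D3(BJ)/def2-SVP in the gas phase wherever nothing else is named, with each barrier counted from the reactant at its lowest located minimum. In the calculation, from the ethoxy member to the oxazol-2-yl member the barrier in electronic energy above the reactant at its lowest located minimum at ωB97M-V/def2-TZVP//B3LYP-D3(BJ)/def2-SVP in the gas phase goes up by 6.7 kcal/mol, from 25.4 kcal/mol to 32.1 kcal/mol. Another pair of barriers goes beside these: the barrier in electronic energy above the reactant at its lowest located minimum at B3LYP-D3(BJ)/def2-SVP in the gas phase for the ethoxy member, 16.4 kcal/mol, is lower than that for the oxazol-2-yl member, 23.9 kcal/mol. For the open chains, the reaction energy in electronic energy between the reactant and the product, each at its lowest located minimum at ωB97M-V/def2-TZVP//B3LYP-D3(BJ)/def2-SVP in the gas phase for the oxazol-2-yl member, 19.8 kcal/mol, is higher than that for the ethoxy member, 5.5 kcal/mol.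

Now the transition states. Bond orders are Wiberg bond orders in the IAO basis and charges are IAO charges, at B3LYP-D3(BJ)/def2-SVP. Along the path, the transition state is late in both members. The changed group stands on the neighbour of S2. The end of the breaking bond to look at now is S2. At that atom, the charge on S2 at the transition state of the ethoxy member, -0.15 e, is more negative than that at the transition state of the oxazol-2-yl member, -0.09 e. Then the other end of S2-C3, the carbon with the two methyl groups: the charge on C3 at the transition state of the ethoxy member, 0.13 e, and that at the transition state of the oxazol-2-yl member, 0.13 e, are about the same.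

Does the charge on S2 at the transition state go along with the barrier here?

In this pair the lower barrier in electronic energy above the reactant at its lowest located minimum at ωB97M-V/def2-TZVP//B3LYP-D3(BJ)/def2-SVP in the gas phase goes with the more negative charge on S2 at the transition state.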